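In `CC[C@:6]1(C)[CH2:3][CH:4]=[N:1]1>>CC/[C:6](C)=[N:1]\[CH:4]=[CH2:3]`, C6 bears an ethyl group and a methyl group beside its ring bonds to N1 and C3. Its neighbour C3 is a methylene carbon with no substituent, and C4, the next ring atom, bears one hydrogen and a double bond to N1. The reactant has a four-membered ring of one nitrogen and three carbons, and its imine double bond lies inside that ring. The step opens the ring: C3-C6 breaks, the ring bond that joins the methylene carbon to the carbon with the two alkyl groups. In the same step N1-C6 rises to a double bond, C4-N1 drops to a single bond and C3-C4 rises to a double bond. The product is an open chain in which N1 stands between the two double bonds, with C3 now a terminal methylene end and C6 a carbon with three neighbours.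

The numbers of 46 reactions of our own computing, each, as drawn, a four-electron ring opening of a 1-azetine, stand together on a card (a summary in numbers, counted over reactions of one class) of this reaction's class; they all start from a 1-azetine with a methoxy or phenyl group at position 2 and a group at position 4, or a 4-methyl-1-azetine with a second group at position 4; of each the card counts the path that forms the new carbon-nitrogen double bond in the (Z) form. Electronic energies throughout, at ωB97M-V/def2-TZVP//B3LYP-D3(BJ)/def2-SVP in the gas phase; barriers are measured from the minimum at the reactant end of the path. Eight of ten barriers of the card lie between 35.7 kcal/mol and 41.6 kcal/mol; the median is 37.6 kcal/mol. Estimating each member by the median of all the others gives a mean absolute error of 1.8 kcal/mol, and 65% of the members come out within two kcal/mol. This reaction's own estimate, made without it, is 37.7 kcal/mol. This reaction's barrier from the calculation itself is 37.6 kcal/mol. The range of eight in ten of the card's barriers has this one inside it. The estimate is 0.1 kcal/mol too high; this miss is smaller than the card's mean error, 1.8 kcal/mol. At the saddle point, in eight of ten of the card's reactions C3-C6 measures between 2.15 Å and 2.19 Å; the card's estimate is 2.17 Å, the calculated length 2.17 Å.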